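`CC(C)(C)O[C@@H:7]1[CH2:6][C:8](C(F)(F)F)=[N:1]1>>CC(C)(C)O/[CH:7]=[N:1]/[C:8](C(F)(F)F)=[CH2:6]`

`CCC(=O)[C@H:7]1[CH2:6][C:8](C(F)(F)F)=[N:1]1>>CCC(=O)/[CH:7]=[N:1]/[C:8](C(F)(F)F)=[CH2:6]`

The two reactions shown share their class: either one, taken from left to right as drawn, is a four-electron ring opening of a 1-azetine.

The single change between the two structures is the group on C7: a tert-butoxy group, bonded through its oxygen, in the tert-butoxy member, and a propanoyl group, bonded through its carbonyl carbon, in the propanoyl member. On the left-hand side of each reaction stands a four-membered ring of N1, C7, C6 and C8, with a double bond between C8 and N1; C6 is a ring methylene carbon, and C8 bears a trifluoromethyl group. On the right-hand side stands an open chain with its atoms in the order C7, N1, C8, C6, and C6 is a terminal methylene carbon. In both reactions C6-C7 breaks. N1-C7 rises to a double bond, C6-C8 rises to a double bond, and C8-N1 drops to a single bond. No bond on the right-hand side joins two atoms that are unbonded on the left-hand side. On both sides the changed group sits directly on C7, an atom whose bonds change: C7 is a ring carbon bonded to C6 and N1 on the left-hand side, and the end of the chain, doubly bonded to N1, on the right-hand side.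

Gas phase and electronic energy are common to the four reaction energies; a reaction energy is, for both members, the difference between the reactant and the product, each at its lowest located minimum, left-hand side subtracted from right-hand side; a difference of 1.0 kcal/mol or less is too close to call; above that, the lower reaction energy is the more negative or less positive one; structures are not part of the comparison: reactants and products are those optimised at B3LYP-D3(BJ)/def2-SVP for both levels.

Taken at M06-2X/def2-TZVP, the reaction energy is -17.3 kcal/mol in the tert-butoxy member's case and -6.7 kcal/mol in the propanoyl member's, so that the tert-butoxy member lies 10.6 kcal/mol lower.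

The tert-butoxy member has a reaction energy of -15.4 kcal/mol at ωB97M-V/def2-TZVP, the propanoyl member one of -4.0 kcal/mol: the tert-butoxy member is lower in reaction energy by 11.4 kcal/mol.

The propanoyl member's reaction energy less the tert-butoxy member's equals the energy of an exchange on paper, in which the propanoyl member's reaction runs forwards and the tert-butoxy member's backwards.

As the level changes, the tert-butoxy member's reaction energy shifts by +1.9 kcal/mol, the propanoyl member's by +2.7 kcal/mol: the difference goes from +10.6 kcal/mol to +11.4 kcal/mol, a change of 0.8 kcal/mol.

For this class the count runs over 399 pairs, which draw on 336 reactions: one reaction energy shifts by 2.1 kcal/mol and a pair's difference by 0.2 kcal/mol (median sizes); in eight pairs out of ten the difference changes by 0.6 kcal/mol at most; 296 pairs can be ranked at M06-2X/def2-TZVP, and at ωB97M-V/def2-TZVP the ranking is unchanged in 273, reversed in none and lost, as too close, in 23; this pair is part of that count.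

In the case of one more pair from this class, the difference at ωB97M-V/def2-TZVP can be put equal to the one at M06-2X/def2-TZVP, a rule that is off by 0.6 kcal/mol or less eight times out of ten; of the 296 ranked pairs the ranking survives in 273; for a single reaction energy the median shift is 2.1 kcal/mol, two times the difference's 0.2 kcal/mol or more; what is measured is the change of level, not the error of either level.

This pair's own difference changes by 0.8 kcal/mol between the two settings, outside the rule's 0.6 kcal/mol; at M06-2X/def2-TZVP as at ωB97M-V/def2-TZVP, the lower reaction energy belongs to the tert-butoxy member.

How often such an estimate holds was counted on some computed cases of the class; for further cases it may hold less often.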